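`NC(N)/C=[CH:5]/[OH:4]`

Four atoms make up the ring in which this reaction happens: O4, H4, H5 and C5. In the reactant `NC(N)/C=[CH:5]/[OH:4]` they already stand in a chain, H4 on O4, O4 on C5, and H5 on C5. The only link missing from the ring is the one between the two hydrogen atoms.

What has to happen can be read from the products, `NC(N)C=[C:5]=[O:4]` and `[H][H]`. O4-H4 breaks. C5-H5 breaks. H4-H5 forms, and the two hydrogen atoms leave as one molecule. C5-O4 rises to a double bond, and C5 keeps the double bond it had to the neighbouring carbon. The carbon that bears the two amino groups stands outside the ring, and none of its bonds is redrawn.

Three questions are open. Where on the path does the transition state lie? How far has each of the three bonds to hydrogen come there? How high is the barrier of a departure through a ring of four atoms?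

Two conventions come first. For everything said on the progress of a bond, bond orders are Wiberg bond orders in the IAO basis. For the energies, unless something else is named, an energy here is an electronic energy at B3LYP-D3(BJ)/def2-SVP in the gas phase, and a barrier is counted from the minimum at the reactant end of the path.

Where is the top of the path? In the calculation, the transition state lies at 40% of the stretch of the path in which the bonds change. As for its character, judged by how far the bond changes have come, the transition state is central.

What there is to look at in the molecule at that place is the gap between the two hydrogen atoms, set against the distances that still hold each of them to its heavy atom. The computed path has a point exactly there: 40% into the stretch of the path in which the bonds change, the electronic energy at B3LYP-D3(BJ)/def2-SVP in the gas phase stands at 87.0 kcal/mol above the minimum at the reactant end of the path; H4-H5 is 1.00 Å long (bond order 0.26), C5-H5 is 1.40 Å long (0.42), O4-H4 is 1.38 Å long (0.18).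

Has the new bond kept pace with the two bonds that are given up? For the bond on carbon, at the transition state, C5-H5 is further along than H4-H5. For the bond on oxygen, at the transition state, H4-H5 is less advanced than O4-H4.

Do the bonds then change in separate episodes or in a single one? On this the calculation is plain: along the path the bonds change in one stage.

How high is the barrier? The path's own top corresponds to a barrier in electronic energy above the minimum at the reactant end of the path at B3LYP-D3(BJ)/def2-SVP in the gas phase that comes to 87.0 kcal/mol. A single-point energy on the same geometries yields a barrier in electronic energy above the minimum at the reactant end of the path at ωB97M-V/def2-TZVP//B3LYP-D3(BJ)/def2-SVP in the gas phase that comes to 89.4 kcal/mol.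

What remains is the product end of the path. The things to look at there are the length of H4-H5, the distances from the departing pair to C5 and to O4, and the energy at which the two fragments stand. Close to the end of the stretch the computed path shows this: 98% into the stretch of the path in which the bonds change, the electronic energy at B3LYP-D3(BJ)/def2-SVP in the gas phase stands at 44.1 kcal/mol above the minimum at the reactant end of the path; H4-H5 is 0.74 Å long (bond order 0.88), C5-H5 is 1.95 Å long (0.04), O4-H4 is 2.03 Å long (0.01).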